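`C=C/[CH:3]=[CH:1]\[CH:4]=[CH:9]/[CH2:5]COC>>C=C[CH2:3]/[CH:1]=[CH:4]\[CH:9]=[CH:5]\COC`

`C=C/[CH:3]=[CH:1]\[CH:4]=[CH:9]/[CH2:5]c1ccc(F)cc1>>C=C[CH2:3]/[CH:1]=[CH:4]\[CH:9]=[CH:5]\c1ccc(F)cc1`

The two reactions drawn here belong to one class: read from left to right, each is a [1,5]-sigmatropic hydrogen shift.

A single group separates the two structures: the methoxymethyl member bears a methoxymethyl group on C5, and the 4-fluorophenyl member bears a 4-fluorophenyl group on that same atom. Each reactant is an open chain with three conjugated double bonds: a vinyl group stands on C3, and the chain continues through the double bonds C3-C1 and C4-C9 to C5. That atom is a saturated carbon holding H5, a second hydrogen and the varied group. In both reactions the H5-C5 bond breaks and the H5-C3 bond forms. Along the chain between these two atoms, C1-C3 drops to a single bond, C9-C4 drops to a single bond, C4-C1 rises to a double bond and C5-C9 rises to a double bond. The varied group therefore sits directly on an atom that loses a bond. It is attached through its methylene carbon in the methoxymethyl member, and through a ring carbon in the 4-fluorophenyl member, where fluorine stands on the opposite ring carbon. Each product is an open chain in which C3 is a saturated carbon between the vinyl group and C1; a diene runs through C1, C4, C9 and C5, and the varied group stands on C5, the end of that diene.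

Either member's barrier starts from the reactant at its lowest located minimum; two barriers that lie 1.0 kcal/mol or less apart count as too close to call; one set of geometries, from B3LYP-D3(BJ)/def2-SVP, serves both levels; all barriers here are electronic energies in the gas phase.

At B3LYP-D3(BJ)/def2-SVP one finds a barrier of 38.3 kcal/mol for the methoxymethyl member and of 35.9 kcal/mol for the 4-fluorophenyl member; the gap is 2.4 kcal/mol, and the lower barrier is the 4-fluorophenyl member's.

The methoxymethyl member comes to a barrier of 40.3 kcal/mol at B3LYP-D3(BJ)/def2-TZVP, the 4-fluorophenyl member to one of 37.5 kcal/mol; between the two lies a gap of 2.8 kcal/mol, the 4-fluorophenyl member being the lower.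

The barriers move by +2.0 kcal/mol for the methoxymethyl member and by +1.6 kcal/mol for the 4-fluorophenyl member between B3LYP-D3(BJ)/def2-SVP and B3LYP-D3(BJ)/def2-TZVP; the gap between the two, counted as the 4-fluorophenyl member's barrier less the methoxymethyl member's, changes from -2.4 kcal/mol to -2.8 kcal/mol, by 0.4 kcal/mol.

With 146 pairs of 105 reactions of this class counted, the sizes of the moves have these medians: 1.5 kcal/mol for a barrier, 0.2 kcal/mol for a gap; for eight of ten gaps the move is 0.4 kcal/mol or less; of the 58 pairs whose gap is called at B3LYP-D3(BJ)/def2-SVP, the order is kept at B3LYP-D3(BJ)/def2-TZVP by 51, turned round by none and too close to call for 7; this pair is among those counted.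

Where a further pair of the class comes in, the gap at B3LYP-D3(BJ)/def2-TZVP is estimated as the gap at B3LYP-D3(BJ)/def2-SVP, plus or minus 0.4 kcal/mol in eight cases of ten; a barrier by itself moves by 1.5 kcal/mol in the median, at least twice as far as a gap (0.2 kcal/mol); what is counted is how the change of level carries through a pair, not the error of either level.

This pair's gap moves by 0.4 kcal/mol, within the 0.4 kcal/mol that eight of ten keep; the pair's order holds: the 4-fluorophenyl member has the lower barrier at B3LYP-D3(BJ)/def2-SVP and at B3LYP-D3(BJ)/def2-TZVP.

How often such an estimate holds was counted on some computed cases of the class; for further cases it may hold less often.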